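`C[C:6]1=[C:7](c2ccccc2Cl)[CH2:5][C:4](=[O:9])[CH2:8]1`

Which of the bonds C5-C4, C8-C4, C5-C7, C6-C8, C4-O9 and C7-C6 have to be made, and which broken, in `C[C:6]1=[C:7](c2ccccc2Cl)[CH2:5][C:4](=[O:9])[CH2:8]1>>C[C:6]([C:7](c1ccccc1Cl)=[CH2:5])=[CH2:8].[C-:4]#[O+:9]`?

The step drawn here, read from left to right, is a cheletropic loss of carbon monoxide from a cyclic ketone to a diene.

What is the reactant? The molecule `C[C:6]1=[C:7](c2ccccc2Cl)[CH2:5][C:4](=[O:9])[CH2:8]1` is a five-membered ring of C4, C5, C7, C6 and C8. C4 is the carbonyl carbon, double-bonded to O9, and its two ring neighbours, C5 and C8, are methylene groups. C6 and C7 share the one carbon-carbon double bond of the ring.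

What sits at the reacting atoms beyond the ring itself? C6 bears a methyl group. C7 bears a phenyl ring with a chlorine on the carbon next to the point of attachment. C5 and C8 each bear two hydrogens, and C4 bears only O9.

Which bonds break? C5-C4 and C8-C4 break. These two single bonds are all that hold C4 in the ring. No bond forms between atoms that are apart in the reactant, and every hydrogen stays on its carbon.

What then becomes of the bonds that remain? C5-C7 rises to a double bond, C6-C8 rises to a double bond, and C7-C6 drops to a single bond. The open chain `[CH2:8]=[C:6](C)[C:7](=[CH2:5])c1ccccc1Cl` is the diene, with methylene ends at C5 and C8, and the chlorophenyl and methyl groups stay on C7 and C6. The second product, `[C-:4]#[O+:9]`, holds C4 and O9, drawn with a triple bond, a formal negative charge on C4 and a formal positive charge on O9.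

Both barriers count from the reactant at its lowest located minimum, at B3LYP-D3(BJ)/def2-SVP in the gas phase, with geometries and harmonic frequencies of that level; in this class one molecule passes through the saddle point. Zero-point energy is what a molecule's vibrations keep at absolute zero; a barrier takes in its change from starting point to saddle point. The barrier goes from 55.4 kcal/mol in electronic energy to 53.1 kcal/mol with zero-point energy: by -2.3 kcal/mol. 383 reactions counted for the class: a median correction of -2.5 kcal/mol, four in five between -2.8 kcal/mol and -2.3 kcal/mol. A margin of 0.3 kcal/mol around the electronic barrier less 2.5 kcal/mol took in at least four in five of these reactions: keep it for a further reaction. Here: 55.4 kcal/mol less 2.5 kcal/mol leaves 52.9 kcal/mol, against 53.1 kcal/mol computed: 0.2 kcal/mol apart, inside the margin.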